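The 3-pyridyl member is drawn as `CC[C:3](C)=[N+:8]=[N-:4].c1cncc(C[C:7]#[CH:1])c1>>CC[C@@:3]1(C)[N:8]=[N:4][CH:1]=[C:7]1Cc1cccnc1`. On the diazo side, C3 carries an ethyl and a methyl group and is joined through N8 to the terminal N4. On the alkyne side, C1 carries a hydrogen and C7 carries a methylene group. That methylene bears the 3-pyridyl ring.

The fluoro member keeps the same diazo compound and takes `[CH:1]#[C:7]CF` as its alkyne, with a fluorine on the methylene. The one change therefore sits on the carbon next to C7, and neither group stands on a reacting atom. In both members C3-C7 forms and N4-C1 forms, so a five-membered ring closes.

What should the change do? The forecaster pictured the dipole as rich in electrons, with its two alkyl groups on C3. The forecaster reasoned that anything pulling electron density out of the triple bond would speed the addition. It reasoned that fluorine would deplete the alkyne even through the methylene. The pyridyl ring was thought to be a much weaker acceptor at that distance. The forecaster expected contact between that ring and the alkyl groups on C3 to give back only a fraction of the difference. It concluded that the fluoro member would have the lower barrier, and it guessed a size for the gap.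

The level is ωB97M-V/def2-TZVP//B3LYP-D3(BJ)/def2-SVP in the gas phase, the energies are given in electronic energy and a barrier is counted from the separated molecules, unless something else is named. The blind forecast that the fluoro member would have the lower barrier holds: the barrier in electronic energy above the separated molecules at ωB97M-V/def2-TZVP//B3LYP-D3(BJ)/def2-SVP in the gas phase for the 3-pyridyl member, 12.6 kcal/mol, is higher than that for the fluoro member, 11.2 kcal/mol. As for the size of the gap, the blind forecast of 1.5 kcal/mol for the gap by which the fluoro member would lie below the other, both barriers taken in electronic energy above the separated molecules at ωB97M-V/def2-TZVP//B3LYP-D3(BJ)/def2-SVP in the gas phase, came out 0.1 kcal/mol too large, which counts as a hit.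

What does the one group do to the barrier? The barrier in electronic energy above the separated molecules at ωB97M-V/def2-TZVP//B3LYP-D3(BJ)/def2-SVP in the gas phase of the 3-pyridyl member lies 1.4 kcal/mol above that of the fluoro member.

What do the two transition states look like? By bond order is meant the Wiberg bond order in the IAO basis, by charge the IAO charge, at B3LYP-D3(BJ)/def2-SVP. The varied group stands on the methylene at C7. The bond to ask about is therefore C3-C7, and beside it N4-C1. C3-C7 and N4-C1 are about equally far along at the transition state of the fluoro member. For the position of the saddle point on the path, the transition state is early in both members. Set side by side, the two members are about the same in the mean share of their change in bond order that the two forming bonds have made, the charge on C3, the charge on N4, the charge on C7 and the synchronicity, all at the transition state.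

That leaves C1, the alkyne carbon that carries the hydrogen. In the calculation, the charge on C1 at the transition state of the 3-pyridyl member, -0.25 e, is more negative than that at the transition state of the fluoro member, -0.22 e.

Where does the step end? The reaction energy in electronic energy between the separate, relaxed molecules of the two sides at ωB97M-V/def2-TZVP//B3LYP-D3(BJ)/def2-SVP in the gas phase for the fluoro member, -62.3 kcal/mol, and that for the 3-pyridyl member, -61.5 kcal/mol, are about the same.

One last look at the barriers: the barrier in electronic energy above the separated molecules at B3LYP-D3(BJ)/def2-SVP in the gas phase for the fluoro member, 8.1 kcal/mol, and that for the 3-pyridyl member, 9.0 kcal/mol, are about the same.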